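`O=[C:1]=[CH:6]F.COC(=O)OC[CH:3]=[O:4]>>COC(=O)OC[C@H:3]1[C@H:6](F)[C:1](=O)[O:4]1`

`CC(C)[CH:6]=[C:1]=O.COC(=O)OC[CH:3]=[O:4]>>COC(=O)OC[C@H:3]1[C@H:6](C(C)C)[C:1](=O)[O:4]1`

One class holds both reactions shown: taken from left to right as drawn, either one is a [2+2] cycloaddition of a ketene with a carbonyl compound to a beta-lactone.

Common to both reactions is the aldehyde on the left-hand side, whose carbonyl carbon C3 is doubly bonded to O4 and whose chain ends in a methyl carbonate. Beside it stands a ketene, in which C6 is doubly bonded to C1 and C1 is doubly bonded to its own oxygen. The right-hand side of each reaction is one molecule, and that molecule holds a four-membered ring. The ring runs through C3, C6, C1 and O4. Two bonds are new on the right-hand side, C6-C3 and C1-O4. C3-O4 drops to a single bond, and C6-C1 drops to a single bond. No pair of atoms bonded on the left-hand side stands unbonded on the right-hand side. The one group that differs is the substituent on C6: a fluorine atom in the fluoro member, and an isopropyl group, attached through its central carbon, in the isopropyl member. On either side this group is attached directly to an atom whose bonds change: on the left-hand side to the ketene carbon C6, next to C1, and on the right-hand side to the ring atom C6, next to C1 and C3.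

What is compared throughout is the reaction energy at B3LYP-D3(BJ)/def2-SVP in the gas phase; a reaction energy is, for both members, the difference between the separate, relaxed molecules of the two sides, left-hand side subtracted from right-hand side; two reaction energies within 1.0 kcal/mol of each other are too close to call; otherwise the more negative one is named as the lower; structures are not part of the comparison: reactants and products are those of B3LYP-D3(BJ)/def2-SVP, and so are the harmonic frequencies; the conditions behind a free energy are an ideal gas at 1 atm for each molecule, and 298.15 K; both reactions join two molecules into one; the entropy lost with the free motion of two molecules enters only the free energy, with a plus sign. In electronic energy, -45.6 kcal/mol is computed as the reaction energy of the fluoro member, -38.3 kcal/mol as that of the isopropyl member, so that the fluoro member lies 7.3 kcal/mol lower. In free energy the fluoro member shows a reaction energy of -28.2 kcal/mol, the isopropyl member one of -19.2 kcal/mol; the fluoro member's reaction energy is the lower of the two, by 9.0 kcal/mol. The isopropyl member's reaction energy less the fluoro member's equals the energy of an exchange on paper, in which the isopropyl member's reaction runs forwards and the fluoro member's backwards. The fluoro member's reaction energy shifts by +17.4 kcal/mol between electronic energy and free energy; the isopropyl member's shifts by +19.1 kcal/mol: the difference goes from +7.3 kcal/mol to +9.0 kcal/mol, a change of 1.7 kcal/mol. Within the class (461 counted pairs from 357 reactions), the median shift of a reaction energy is 18.1 kcal/mol in size, the median change of a difference 0.3 kcal/mol; eight in ten differences change by 0.7 kcal/mol or less; 393 pairs can be ranked in electronic energy, and in free energy the ranking is unchanged in 378, reversed in none and lost, as too close, in 15; this pair is part of that count. Looking ahead to the next pair of this class, take the difference as it stands in electronic energy and use that value in free energy: eight pairs out of ten stay within 0.7 kcal/mol; the lower member stays the lower in 378 of 393 pairs that can be ranked; one reaction energy alone shifts by 18.1 kcal/mol in the median, at least double the 0.3 kcal/mol of a difference; what is measured is the change of the kind of energy, not the error of the harmonic treatment. Held against that rule, this pair's difference changes by 1.7 kcal/mol, outside the rule's 0.7 kcal/mol; in electronic energy as in free energy, the lower reaction energy belongs to the fluoro member.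

How often such an estimate holds was counted on some computed cases of the class; for further cases it may hold less often.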